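Which bonds have to be made and broken in `N#CC[C:5](CC#N)=[N+:4]([O-])[O-].C1COC(C[CH:3]=[O:7])O1>>N#CC[C:5](CC#N)([N+:4](=O)[O-])[C@@H:3](CC1OCCO1)[O-:7]`? C5-C3 is the one new bond of the drawing, and nothing is drawn as coming apart. Two double bonds go, though: C5-N4 drops to a single bond, and C3-O7 drops to a single bond, while one bond from N4 to oxygen rises to a double bond. On the left, C5 is bonded to two arms that each end in a cyano group, and to N4, which holds two oxygens. On the right, C5 has four single bonds: to those two arms, to N4 and to C3. The aldehyde carbon C3 is joined through a methylene group to a five-membered ring with two oxygens. In the product, O7 carries the negative charge. Two molecules go in, and one comes out.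

As drawn, from left to right, this step is an addition of a nitronate to an aldehyde, the carbon-carbon step of the Henry reaction.

A chemist planning this addition asks for the barrier, and the questions are plain. How high is it? Is it one number or several? Which kind of energy gives which figure, and how far apart do those figures lie? And where does the step end?

Start with the bare electronic energy. The level is ωB97M-V/def2-TZVP//B3LYP-D3(BJ)/ma-def2-SVP (with p functions on hydrogen) in a conductor-like polarizable continuum model of dimethyl sulfoxide, the energies are given in electronic energy and a barrier is counted from the separated molecules, unless something else is named; the geometries were optimised in that medium too. For this saddle point the calculation finds a 4.6 kcal/mol barrier in electronic energy above the separated molecules at ωB97M-V/def2-TZVP//B3LYP-D3(BJ)/ma-def2-SVP (with p functions on hydrogen) in a conductor-like polarizable continuum model of dimethyl sulfoxide.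

With the zero-point term in, the same saddle point carries a 6.6 kcal/mol barrier in electronic energy with zero-point energy above the separated molecules at ωB97M-V/def2-TZVP//B3LYP-D3(BJ)/ma-def2-SVP (with p functions on hydrogen) in a conductor-like polarizable continuum model of dimethyl sulfoxide.

The enthalpy of activation is the heat that the reacting molecules have to take up at constant pressure to get from the starting materials to the saddle point. For the enthalpy, the computed figure is a 6.0 kcal/mol barrier in enthalpy above the separated molecules at ωB97M-V/def2-TZVP//B3LYP-D3(BJ)/ma-def2-SVP (with p functions on hydrogen) in a conductor-like polarizable continuum model of dimethyl sulfoxide.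

The harmonic treatment of free energy yields a 20.9 kcal/mol barrier in free energy (harmonic, 1 atm) above the separated molecules at ωB97M-V/def2-TZVP//B3LYP-D3(BJ)/ma-def2-SVP (with p functions on hydrogen) in a conductor-like polarizable continuum model of dimethyl sulfoxide. The barrier, counted from the separated molecules, rises by 16.3 kcal/mol when free energy (harmonic, 1 atm) takes the place of electronic energy at B3LYP-D3(BJ)/ma-def2-SVP (with p functions on hydrogen) in a conductor-like polarizable continuum model of dimethyl sulfoxide. The low modes get their own treatment in the next figure, a 21.4 kcal/mol barrier in free energy (low modes after Grimme, 1 atm) above the separated molecules at ωB97M-V/def2-TZVP//B3LYP-D3(BJ)/ma-def2-SVP (with p functions on hydrogen) in a conductor-like polarizable continuum model of dimethyl sulfoxide.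

Last comes the standard state. Moved to a concentration, the harmonic treatment yields a 19.0 kcal/mol barrier in free energy (harmonic, 1 M) above the separated molecules at ωB97M-V/def2-TZVP//B3LYP-D3(BJ)/ma-def2-SVP (with p functions on hydrogen) in a conductor-like polarizable continuum model of dimethyl sulfoxide. The low-mode treatment then yields a 19.5 kcal/mol barrier in free energy (low modes after Grimme, 1 M) above the separated molecules at ωB97M-V/def2-TZVP//B3LYP-D3(BJ)/ma-def2-SVP (with p functions on hydrogen) in a conductor-like polarizable continuum model of dimethyl sulfoxide. The barrier, counted from the separated molecules, rises by 14.9 kcal/mol when free energy (low modes after Grimme, 1 M) takes the place of electronic energy at B3LYP-D3(BJ)/ma-def2-SVP (with p functions on hydrogen) in a conductor-like polarizable continuum model of dimethyl sulfoxide.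

Where does the step lead? It leads to `N#CCC(CC#N)([C@H]([O-])CC1OCCO1)[N+](=O)[O-]`. The path has a 9.5 kcal/mol reaction energy in electronic energy between the minima at the two ends of the path at B3LYP-D3(BJ)/ma-def2-SVP (with p functions on hydrogen) in a conductor-like polarizable continuum model of dimethyl sulfoxide. The same path has an 8.0 kcal/mol reaction energy in electronic energy between the minima at the two ends of the path at ωB97M-V/def2-TZVP//B3LYP-D3(BJ)/ma-def2-SVP (with p functions on hydrogen) in a conductor-like polarizable continuum model of dimethyl sulfoxide.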